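The bonds at stake in `Clc1ccc(/[CH:9]=[S+:8]/[O-:2])cc1.CC(=O)[C:7]#[CH:3]>>CC(=O)[C:7]1=[CH:3][O:2][S:8][C@H:9]1c1ccc(Cl)cc1` are C9-C7 and O2-C3, which have to be made, while none has to be broken outright. C9-S8 drops to a single bond, and C7-C3, a triple bond on the left, becomes a double bond. The step drawn here, read from left to right, is a 1,3-dipolar cycloaddition of a sulfine (a thiocarbonyl oxide) to an alkyne. The sulfine `[O-:2]/[S+:8]=[CH:9]/c1ccc(Cl)cc1` carries its three reacting atoms in a row: O2, S8 and C9. O2 is joined to S8 by a single bond and bears the formal negative charge; S8 bears the formal positive charge and is double-bonded to C9. C9 carries one hydrogen and a para-chlorophenyl group, whose chlorine stands opposite the ring carbon attached to C9. The alkyne `[CH:3]#[C:7]C(C)=O` is terminal: C3 carries one hydrogen, and C7 carries an acetyl group, whose carbonyl carbon is bonded directly to C7. Neither C7 nor C3 bears a formal charge. The pairing as drawn is specific: C9 of the sulfine meets C7, the alkyne carbon with the acetyl group, and O2 meets C3, the alkyne carbon with the hydrogen. The product `CC(=O)[C:7]1=[CH:3][O:2][S:8][C@H:9]1c1ccc(Cl)cc1` has a five-membered ring of C7, C3, O2, S8 and C9, with sulfur and oxygen bonded to each other, and the formal charges are gone. In it C9 is a stereocentre bearing hydrogen, the aryl group, S8 and C7; S8 bears O2 and C9; C3 bears its hydrogen and O2; and C7 holds the acetyl group at the ring double bond to C3. Gas phase, electronic energies, barriers from the complex of the two partners; the geometries come from B3LYP-D3(BJ)/def2-SVP. The two molecules first bind to a complex that lies 10.2 kcal/mol below them at B3LYP-D3(BJ)/def2-SVP; from the separated molecules the saddle point stands at 1.8 kcal/mol: the barriers here count from the complex, where the climb starts. Keep basis-set superposition in mind: with a double-zeta basis, partners that sit close use each other's basis functions, so the complex and the saddle point both come out a few kcal/mol too low relative to the separated molecules. 12.0 kcal/mol at B3LYP-D3(BJ)/def2-SVP, 20.3 kcal/mol at ωB97M-V/def2-TZVP: this step's barrier moves by +8.3 kcal/mol between the two. Over 613 steps of the class, computed alike, that change has a median of +7.2 kcal/mol; its middle eight tenths run from +6.3 kcal/mol to +8.2 kcal/mol: this step lies over the upper end of that span. In eight of ten or more of these steps the class's median, added to the barrier at B3LYP-D3(BJ)/def2-SVP, gave the barrier at ωB97M-V/def2-TZVP to within 1.0 kcal/mol: on a next step of the class computed alike allow for that much. This step's own sum, 19.2 kcal/mol, misses its barrier at ωB97M-V/def2-TZVP by 1.1 kcal/mol: more than the allowance; with nothing added the two barriers lie 8.3 kcal/mol apart; this step is itself among the 613 steps counted.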